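Question: what does the step `c1(c(c2c3c([c:4]1)CCN(C)Cc3cn2-c1ccc(F)cc1)O)OC[CH:8]=[CH2:5]>>c1(O)c2n(-c3ccc(cc3)F)cc3c2c([c:4]2[CH2:5][CH:8]COc12)CCN(C3)C` do to its reacting atoms, and what does it cost in energy?

Answer: C5-C4 is the new bond. C5-C8 is the double bond of the allyl group, and it drops to a single bond. The drawn structures show no bond that has to break.

Next, the groups around these atoms. In the reactant, C4 is a ring carbon with no hydrogen and an open valence. One neighbour of C4 is the ring carbon that bears the allyl oxygen, and the hydroxyl group sits on the carbon beyond that one. The other neighbour of C4 carries a methylene group of the ring with the methylated nitrogen. C5 is the terminal methylene of the allyl group, and C8 is its inner carbon, joined to the methylene group on oxygen. In the product, C5 links C4 to C8, and the open valence is drawn on C8.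

As drawn, the step is a six-membered ring closure by an aryl radical on an allyl group.

How far apart are C5 and C4 at the saddle point, and how far has C5-C8 stretched there? The allyl double bond of the reactant has a C5-C8 distance of 1.32 Å at the reactant end. The transition state has C5-C4 of length 2.33 Å at the saddle and C5-C8 at 1.34 Å at the transition state. The closed ring has a C5-C4 distance of 1.51 Å at the path's end and C5-C8 at 1.48 Å at the product end of the path.

Now the energy. For these numbers, barriers start from the reactant-side minimum, in gas-phase electronic energy. Behind both energies and geometries stands a neural network potential named OrbMol v2.

How high is the climb to this transition state? The computation gives a barrier of 6.9 kcal/mol. One initial conformer underlies the barrier.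

And where does the step finish? The closed ring lies at a -37.7 kcal/mol reaction energy from the first minimum to the last. The potential was built to copy ωB97M-V/def2-TZVPD.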